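`[CoH:6]<-1(<-[P:2](c2ccccc2)(C)C)(<-[CH:4](=[CH2:3]1)[C@]1([C@H](C(C)=C)C[C@H](C(COC(=O)c2ccccc2)=C)CC1)C)(<-[C-]#[O+])<-[C-:5]#[O+]`

The organic partner is a terminal alkene, C4-C3, held side-on by Co6; C4 carries a quaternary carbon of a cyclohexane ring that also bears a methyl group, an isopropenyl group and a branch ending in a benzoate ester. You asked: what does this cobalt hydride do to its alkene, and what does the step cost? Here is the step: `[CoH:6]<-1(<-[P:2](c2ccccc2)(C)C)(<-[CH:4](=[CH2:3]1)[C@]1([C@H](C(C)=C)C[C@H](C(COC(=O)c2ccccc2)=C)CC1)C)(<-[C-]#[O+])<-[C-:5]#[O+]>>[Co:6](<-[P:2](C)(c1ccccc1)C)([CH2:3][CH2:4][C@]1(C)CC[C@@H](C(COC(c2ccccc2)=O)=C)C[C@H]1C(C)=C)(<-[C-:5]#[O+])<-[C-]#[O+]`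

The drawing shows an insertion of an alkene into a cobalt-hydrogen bond that gives the linear alkyl. The ligands on Co6 at the start include dimethylphenylphosphine and two carbon monoxide ligands, and the hydride H6 sits on the same metal. Both energies and geometries were obtained with a neural network potential, OrbMol v2; OrbMol v2 imitates ωB97M-V/def2-TZVPD, and a small network trained at that level on similar steps corrected both geometries and energies. At the start P2 stands beside H6 on Co6, and at the end it still stands beside H6.

The forecaster was given the drawing, the kind of step, the method and a note on the starting form, but no number. The forecaster noted that the alkene had to turn before H6 could reach C4, and it counted that turn in the barrier while judging its cost modest, as back-donation into the alkene was only moderate. It reasoned that hydride migration on cobalt comes easily, as the spherical orbital of hydrogen moves without a directional penalty and the electron-rich phosphine loosens the alkene only slightly. Against that, it judged that delivering H6 to the more crowded carbon, next to the quaternary centre, added strain, and that the methyl and phenyl groups of the phosphine crowded the turning alkene. It expected the carbonyls, as good acceptors, to keep the metal receptive and to help stabilise the developing alkyl through an agostic contact. The forecaster therefore settled on a low but not trivial barrier and an early to central saddle point, with the hydride only partway to C4. It expected C4-H6 to remain long and Co6-H6 to stretch only a little, as the metal kept its contact with H6 into the agostic product region.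

Here is what the calculation found. Counting starts at the starting minimum, with gas-phase electronic energy. The step passes a saddle point 7.5 kcal/mol above the start. A single initial conformer stands behind the barrier. The end minus the start is 0.2 kcal/mol, too little to call one the lower. Zero-point energy is missing from the electronic energies, while a hydrogen moves in this step. The complex was taken as a singlet throughout. One arrangement of the ligands was computed, and no other reactive group of the molecule was tested.

Now follow the atoms through the step. C4-H6 forms while Co6-H6 and Co6-C4 turn into an agostic contact. At the end H6 and C4 are held by Co6 in an agostic contact, which the drawing leaves out. At the start the alkene lies across the line from Co6 to H6, and at the saddle point it is still partly turned. Take the new bond first: at the transition state C4-H6 is 1.65 Å, in the second minimum 1.18 Å. Then turn to the metal: at the transition state Co6-H6 is 1.49 Å; it is 1.46 Å in the first minimum and 1.70 Å in the second minimum. Co6-C4 measures 2.12 Å in the transition structure, against 2.09 Å in the first minimum and 2.20 Å in the second minimum. The alkene carbons come next, with C4-C3 ending as a single bond: in the first minimum C4-C3 is 1.40 Å, at the saddle point 1.41 Å, in the second minimum 1.49 Å. C3 ends as the alkyl carbon on cobalt, and Co6-C3 moves from 2.05 Å at the saddle point to 1.96 Å in the second minimum. The phosphine and the carbonyl at C5 complete the picture. Co6-P2 moves from 2.15 Å in the first minimum to 2.21 Å at the saddle point and to 2.22 Å in the second minimum. Co6-C5 goes from 1.80 Å in the first minimum to 1.77 Å in the transition structure and to 1.75 Å in the second minimum.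

Set the forecast beside these results. On the barrier the forecaster gave 12.0 kcal/mol, which is 4.5 kcal/mol too high. The forecast of 1.65 Å for C4-H6 at the transition state met the computed value, and for Co6-H6 at the transition state the forecast stood at 1.53 Å, 0.04 Å too long. Which carbon ends on cobalt was set by the drawing and not found by the calculation.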